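The bonds at stake in `C1C[C@H](CCC)CC(=C1NC(=O)CCc1nc(no1)-c1ncc(OC[CH:1]=[CH2:6])[c:4]c1)C(=O)O>>N(C(=O)CCc1nc(no1)-c1ncc2OC[CH:1][CH2:6][c:4]2c1)C1CC[C@H](CCC)CC=1C(O)=O` are C6-C4 and C6-C1. C6-C4 is the new bond, joining the terminal carbon of the allyl group to the ring carbon C4. C6-C1 drops to a single bond. The step is a closure of a six-membered ring by an aryl radical at an allyl group.

What sits around these atoms? C4 carries the unpaired electron and belongs to the pyridine ring. The ring carbon next to it bears the ether oxygen, and that oxygen holds a methylene group attached to C1. C6 carries two hydrogens and is bonded to C1 alone. In the product, C1 bears the unpaired electron inside the new ring, and C6 is a methylene group between C1 and C4. The oxadiazole with its amide chain stands on the ring carbon next to the ring nitrogen, and as drawn its bonds stay as they are.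

What length does the double bond have in the reactant? The computation shows C6-C1 measuring 1.32 Å at the path's start.

How far apart are C6 and C4 at the transition state, and what has become of C6-C1 there? The computed structure has C6-C4 measuring 2.31 Å in the transition structure and C6-C1 measuring 1.35 Å at the transition state.

And in the product? The new ring holds C6-C4 measuring 1.51 Å at the end of the path and C6-C1 measuring 1.48 Å at the path's end.

How high is the barrier? For the energies, counting starts at the reactant-side minimum, in gas-phase electronic energy. A neural network potential named OrbMol v2 gave energies and coordinates. This closure has a barrier that comes to 5.8 kcal/mol. A single initial conformer underlies the barrier.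

Where does the step finish? The calculation puts it at a -39.0 kcal/mol reaction energy between the path's two minima. The potential stands in for ωB97M-V in def2-TZVPD.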